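Two partners, and the groups on them are the first thing I look at. The molecule `C1CC1[N+:3](=[CH2:1])[O-:9]` has a cyclopropyl group on its nitrogen N3, and its carbon C1 is a plain methylene end with two hydrogens. Its oxygen O9 is bonded to N3 alone. The molecule `N#CC[CH:5]=[CH2:2]` has a methylene end of its own, C2, while its other alkene carbon, C5, bears one hydrogen and a cyanomethyl arm: a methylene group that carries the cyano group. The product as drawn is `N#CC[C@@H:5]1[CH2:1][N:3](C2CC2)[O:9][CH2:2]1`.

As drawn, from left to right, this step is a 1,3-dipolar cycloaddition of a nitrone to an alkene.

The formal charges stand on the nitrone, plus on N3 and minus on O9; the alkene and the product carry none. Two bonds form. C1-C5 joins the methylene end of the nitrone to the alkene carbon with the cyanomethyl arm. O9-C2 joins the oxygen to the methylene end of the alkene. C1-N3 drops to a single bond, and C5-C2 drops to a single bond. N3 and O9 are drawn bonded on both sides of the arrow. At the saddle point of the calculation the reacting atoms form a ring of five atoms, and the shape is endo.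

What is new in the product is a neutral ring of five atoms: one nitrogen, one oxygen and three carbons. N3 now bears the cyclopropyl group and three single bonds in all, and C5 is a stereocentre that bears the cyanomethyl arm, drawn as one configuration.

The geometries come from B3LYP-D3(BJ)/def2-SVP; the barriers, electronic energies in the gas phase, count from the separated molecules. This step's barrier reads 13.0 kcal/mol at M06-2X/def2-TZVP and 12.3 kcal/mol at ωB97M-V/def2-TZVP, a move by -0.7 kcal/mol. Among the 299 steps of its class computed alike the median move is -0.7 kcal/mol; between -1.3 kcal/mol and -0.2 kcal/mol lie eight of ten: this step lies inside that span. A next step of this class computed alike: its barrier at M06-2X/def2-TZVP plus the class's median, give or take 0.6 kcal/mol, is what to expect at ωB97M-V/def2-TZVP: it held in eight of ten or more of these steps. Held against this step: the sum, 12.3 kcal/mol, lies 0.0 kcal/mol from the barrier at ωB97M-V/def2-TZVP, 12.3 kcal/mol: inside the allowance.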